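`C[C:6](C)=[CH:8]N.N=[C:1]=[O:9]`

On seeing the two molecules, the forecaster thought of a four-membered ring closure between a nucleophile and an electrophile. The forecaster reasoned that the amino group on C8 pushes electron density onto C6. It reasoned that the carbon C1 would be poor in electrons, since it was pictured between a nitrogen and an oxygen that both pull density away. An attack of C6 on C1 was therefore expected to open the reaction, and O9 was expected to pick up negative charge and curl back toward C8. At the transition state the carbon-carbon contact should then be the more developed of the two, and the carbon-oxygen contact should still be very long. The forecaster pictured that second contact as an electrostatic attraction between developing opposite charges. For the barrier, the forecaster argued that the match of the two partners would keep the climb down. It reasoned that closing onto oxygen would add to the cost, and that the missing medium would leave the separated charges unsupported. The forecaster judged that the transition state would look like the partners and would therefore be early, since the forming bonds were expected to have come only a short way.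

The structures as drawn fix the bookkeeping. The whole step is `C[C:6](C)=[CH:8]N.N=[C:1]=[O:9]>>[H]/N=[C:1]1\[O:9][CH:8](N)[C:6]1(C)C`. Partner A is `C[C:6](C)=[CH:8]N`, which bears C6 and C8, and partner B is `N=[C:1]=[O:9]`, which bears C1 and O9. C6 carries two methyl groups and C8 the amino group. C6-C1 forms and C8-O9 forms, and the product `[H]/N=[C:1]1\[O:9][CH:8](N)[C:6]1(C)C` contains a ring of four atoms made of C1, O9, C8 and C6. The reacting atoms form a ring of four atoms at the transition state as well.

The geometry of the saddle point comes next. The optimised structure has C6-C1 measuring 1.68 Å at the transition state, against C6-C1 measuring 1.52 Å at the product end of the path. On this carbon-carbon distance, the blind forecast of 2.05 Å for C6-C1 at the transition state was 0.37 Å too long. The other closing contact appears as C8-O9 measuring 2.42 Å, and the finished ring shows C8-O9 measuring 1.50 Å at the product end of the path. The blind forecast of 2.60 Å for C8-O9 at the transition state was 0.18 Å too long. The motion across the saddle point belongs to a single imaginary frequency of 463i cm-1, and of the stretching of the two forming bonds in the imaginary mode, C8-O9 makes up 55%.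

Lengths say where the atoms are; how much bonding there is between them needs another measure. In what follows, by bond order is meant the Wiberg bond order in the IAO basis, by charge the IAO charge. In the calculation, C6-C1 stands at 74% of its change in bond order at the transition state, while C8-O9 stands at 8% of its change in bond order. The two bonds that were multiple in the partners carry a C6-C8 bond order of 1.11 and a C1-O9 bond order of 1.44. Electrons have moved between the molecules too: partner A has given up 0.62 e of charge at the transition state. On oxygen this appears as a charge of -0.35 e on O9 at the reactant end of the path and a charge of -0.63 e on O9 at the transition state. The carbon that this oxygen has to reach bears a charge of -0.05 e on C8 at the reactant end of the path and a charge of 0.19 e on C8 at the transition state. For the pair of new bonds as a whole, on average the two forming bonds stand at 41% of their change in bond order. As to the place of the saddle point along the path, the blind forecast that the transition state would be early does not hold: this is a central transition state.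

What remains is the height of the climb. For the energies, the level is B3LYP-D3(BJ)/def2-SVP in the gas phase and the energies are given in electronic energy, unless something else is named; a barrier is counted from the complex of the two partners. Bending the two molecules into their shapes at the saddle point has a price for each of them, and the electronic distortion energy of partner B at B3LYP-D3(BJ)/def2-SVP in the gas phase, 49.6 kcal/mol, is larger than that of partner A, 19.9 kcal/mol. Set against this price is an electronic interaction energy of -46.0 kcal/mol between the two distorted partners at the transition state at B3LYP-D3(BJ)/def2-SVP in the gas phase. The ring itself lies at a reaction energy in electronic energy between the minima at the two ends of the path at B3LYP-D3(BJ)/def2-SVP in the gas phase that comes to 3.5 kcal/mol. The climb comes out as a barrier of 28.6 kcal/mol in electronic energy above the complex of the two partners at B3LYP-D3(BJ)/def2-SVP in the gas phase. The blind forecast of 18.0 kcal/mol for the barrier in electronic energy above the complex of the two partners at B3LYP-D3(BJ)/def2-SVP in the gas phase was 10.6 kcal/mol too low.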